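Student: For `c12c(oc(n1)Sc1c(N)[c:5]([O-:7])ncc1C)cccc2.[CH3:1][Br:2]>>Cc1cn[c:5](c(c1Sc1nc2c(cccc2)o1)N)[O:7][CH3:1].[Br-:2]`, how high does the barrier lie, and how long are the two changing bonds at the saddle point?

Tutor: Seeing these structures, the forecaster pictured O7 attacking C1 from the rear, with bromide leaving. The drawing shows a displacement of halide from an alkyl halide by an aryloxide. Let us read the drawing before going on. O7 carries the negative charge of the substrate, C1 is the methyl carbon of the bromomethane, and C5 is the ring carbon that bears O7. O7-C1 forms and C1-Br2 breaks.

Now take the barrier as the forecaster did. The forecaster reasoned that the attraction between the two partners would do nothing to offset the central barrier. It thought that the charge on O7 would spread into the ring nitrogen and the ring carbons. The forecaster expected the heteroaryl sulfanyl group to stabilize the anion further. It also thought that the neighbouring amino group might calm O7 through a weak contact, one that would have to be partly loosened. The anion should then behave like a stabilized phenoxide, much less reactive than a simple alkoxide. The forecaster argued that bromide would be a good leaving group and that forming the neutral ether would be clearly exothermic. The forecaster judged the barrier from those points.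

For the geometry, the forecaster reasoned that a stabilized nucleophile would have to approach closely before bromide is released. It expected O7-C1 to lie well above its final length at the transition state, and it expected C1-Br2 to be stretched.

Now we can open the calculation. Both geometries and energies rest on a neural network potential, OrbMol v2. Before any energy, a word on the setting: energies are gas-phase electronic energy, measured from the complex of both partners, save where noted. For this step the calculation yields a barrier of 12.9 kcal/mol. The blind guess of 13.0 kcal/mol for the barrier lay 0.1 kcal/mol too high. The barrier rests on a single initial conformer.

Next, look at the bonds themselves. One word on terms: GFN2-xTB yielded both the charges and the Wiberg bond orders. The saddle point has a bond order of 0.33 for O7-C1 at the saddle beside a bond order of 0.57 for C1-Br2. The oxygen's tie to the ring shows a bond order of 1.34 for C5-O7. The three atoms of the exchange stand with O7-C1-Br2 at 176° in the transition state. As for the two partners, the substrate has given up charge at the saddle point, and the bromomethane has taken up charge at the saddle point.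

That leaves the lengths you asked about. The reactant side has C1-Br2 at 1.97 Å at the reactant end of the path, and the saddle point has C1-Br2 of length 2.39 Å at the saddle. The guess of 2.30 Å for C1-Br2 turned out 0.09 Å too short. For the new bond, the product side has O7-C1 of length 1.45 Å at the product end, and the saddle point has an O7-C1 separation of 2.02 Å at the saddle point. The forecast of 2.02 Å for O7-C1 was right to the printed digit. The potential mimics ωB97M-V/def2-TZVPD.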